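`FC(F)(F)[C:8]([CH:5]=[CH2:9])=[CH2:4].N#C[C:3]#[CH:6]>>N#C[C:3]1=[CH:6][CH2:9][CH:5]=[C:8](C(F)(F)F)[CH2:4]1`

`C[C:8]([CH:5]=[CH2:9])=[CH2:4].N#C[C:3]#[CH:6]>>C[C:8]1=[CH:5][CH2:9][CH:6]=[C:3](C#N)[CH2:4]1`

Read from left to right, both reactions drawn here are of one class: each is a Diels-Alder reaction with an alkyne as the dienophile.

The trifluoromethyl member and the methyl member share one partner and one set of bond changes. The partner is an alkyne with a cyano group on C3 and a hydrogen on C6. It meets, in each case, a diene whose four-carbon chain runs C4, C8, C5, C9, with C8-C4 and C9-C5 as its double bonds. Two bonds form, C9-C6 and C4-C3, and no bond breaks. C9-C5 and C8-C4 each drop to a single bond, C5-C8 rises to a double bond, and C6-C3 drops to a double bond. The one group that is changed stands on C8: a trifluoromethyl group in the trifluoromethyl member, a methyl group in the methyl member. C8 itself forms neither new bond; it is an inner carbon of the diene, directly next to C4, which forms C4-C3. Each product is a six-membered ring with two double bonds, C6-C3 and C5-C8, kept apart on either side by a methylene carbon, C9 and C4. In that ring the cyano group stands on C3 and the changed group on C8, with C4 between them.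

Electronic energy and the gas phase apply to every barrier here; one set of geometries, from B3LYP-D3(BJ)/def2-SVP, serves both levels; the zero of both barriers is the separated molecules; a gap is called only where it is larger than 1.0 kcal/mol.

The trifluoromethyl member comes to a barrier of 18.6 kcal/mol at M06-2X/def2-TZVP, the methyl member to one of 19.5 kcal/mol; the gap, 0.9 kcal/mol, is too close to call.

At ωB97M-V/def2-TZVP one finds a barrier of 18.8 kcal/mol for the trifluoromethyl member and of 20.0 kcal/mol for the methyl member: the trifluoromethyl member has the lower barrier, by 1.2 kcal/mol.

Between M06-2X/def2-TZVP and ωB97M-V/def2-TZVP the two barriers move by +0.2 kcal/mol (the trifluoromethyl member) and +0.5 kcal/mol (the methyl member); the methyl member's barrier less the trifluoromethyl member's makes a gap of +0.9 kcal/mol before the change and of +1.2 kcal/mol after, a move of 0.3 kcal/mol.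

Among 248 counted pairs that 278 reactions of the class form, the same change of level moves a barrier by 0.4 kcal/mol in the median and a pair's gap by 0.2 kcal/mol, sizes without sign; eight of ten gaps move by 0.4 kcal/mol or less; where the gap is called at M06-2X/def2-TZVP, in 150 pairs, the order holds at ωB97M-V/def2-TZVP in 142, turns in none and is too close to call in 8; this pair is among those counted.

When a further pair of the class is taken up, the gap at M06-2X/def2-TZVP stands for the gap at ωB97M-V/def2-TZVP, give or take 0.4 kcal/mol in eight cases of ten; a barrier by itself moves by 0.4 kcal/mol in the median, at least twice as far as a gap (0.2 kcal/mol); none of these numbers says how accurate either level is.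

This pair's own move of the gap, 0.3 kcal/mol, lies within the 0.4 kcal/mol that covers eight cases of ten; too close to call at M06-2X/def2-TZVP, the pair's order is called at ωB97M-V/def2-TZVP: the trifluoromethyl member has the lower barrier.

How often such an estimate holds was counted on some computed cases of the class; for further cases it may hold less often.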